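Student: In this step, `CC(c1cc2C([C@H]3OC([C@@]4(c2[c:5]c1OC[CH:7]=[CH2:2])[C@@H]3C(C)(C)CCC4)=O)=O)C>>c12C(=O)[C@@H]3[C@H]4C(C)(C)CCC[C@@]4(c2[c:5]2[CH2:2][CH:7]COc2c(c1)C(C)C)C(O3)=O`, what has to change, and how do I think it through?

Tutor: Take the bonds in turn. C2-C5 forms. C2-C7, a double bond in the reactant, becomes single. Nothing is drawn as breaking.

Now look at what sits around those atoms. C5 is a carbon of the benzene ring and carries the open valence of the reactant. One of its ring neighbours bears the ether oxygen, and the other bears a quaternary carbon of the fused ring system. The isopropyl group stands on the ring carbon next to the one bearing the oxygen. From that oxygen a methylene group leads to C7, and C2 is the terminal methylene of the double bond. In the product, C5 is bonded to C2 and the unpaired electron sits on C7. The drawing shows a closure of a six-membered ring by an aryl radical at an allyl group.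

Two questions are open. How close are C2 and C5 at the saddle point? And how far has the double bond stretched there?

For the new bond, the computation shows C2-C5 measuring 2.28 Å at the saddle, set beside a C2-C5 separation of 1.52 Å at the path's product end. For the double bond of the allyl group, the optimised structures give C2-C7 measuring 1.32 Å in the path's first minimum, a C2-C7 distance of 1.35 Å at the transition state and a C2-C7 distance of 1.49 Å at the end of the path.

That leaves the energies: how high is the climb, and where does the step come out? One word on these numbers: the zero is the starting minimum, in gas-phase free energy (298 K and 1 atm, low modes treated after Grimme). The geometries and energies were obtained with a neural network potential named OrbMol v2. The calculation yields a 10.3 kcal/mol barrier for this closure. The balance of the step is a reaction energy that comes to -25.9 kcal/mol from the first minimum to the last. The barrier is that of one initial conformer. The potential was trained to match ωB97M-V with def2-TZVPD.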